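`CC(=O)[C:7](C)=[N+:8]=[N-:9].C1CC[C:6](=[S:4])C1`

The bonds to make are C7-S4 and N9-C6, and the step as drawn is `CC(=O)[C:7](C)=[N+:8]=[N-:9].C1CC[C:6](=[S:4])C1>>CC(=O)[C@:7]1(C)[N:8]=[N:9][C:6]2(CCCC2)[S:4]1`. As drawn, from left to right, this step is a 1,3-dipolar cycloaddition of a diazo compound to a thiocarbonyl group. Here partner A is `CC(=O)[C:7](C)=[N+:8]=[N-:9]`, which bears C7, N8 and N9, and partner B is `[S:4]=[C:6]1CCCC1`, which bears S4 and C6. No bond is drawn as breaking. C7-N8 drops to a single bond, and S4-C6 drops to a single bond. N8-N9 is drawn double on both sides. Looking at what hangs on the reacting atoms, C7 carries a methyl group and an acetyl group, while C6 is a ring carbon. Partner B has a ring of five carbons as drawn. The product holds a new ring of C7, N8, N9, C6 and S4, joined to the old ring at C6.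

Reading this as someone who has to run it, I want answers to a few plain questions. Do the two new bonds start at the same moment, or does one get going while the other waits? How close is the saddle point to the starting materials? Which partner hands over electrons? And how high is the climb?

Start with the geometry. The optimised saddle point has 2.44 Å for C7-S4 and 2.13 Å for N9-C6 at the transition state. As a yardstick, the path ends with C7-S4 measuring 1.85 Å at the product end of the path and N9-C6 measuring 1.48 Å.

Bond orders give a second reading of the same question. Here by bond order is meant the Wiberg bond order in the IAO basis, by charge the IAO charge, at B3LYP-D3(BJ)/def2-SVP. The bond order of C7-S4 at the transition state, 0.33, and that of N9-C6, 0.37, are about the same. The drawn multiple bonds of the reacting atoms stand at a bond order of 1.27 for C7-N8 at the transition state, a bond order of 1.47 for S4-C6 and a bond order of 2.24 for N8-N9. In terms of progress, the two forming bonds have made 37% of their change in bond order on average, and N9-C6 and C7-S4 are about equally far along at the transition state. The saddle point is early. As for timing, along the path N9-C6 and C7-S4 change together, and the path has a single stage.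

Now the electrons. Which partner gives? Partner A has given up 0.11 e of charge at the transition state, and partner B has taken up 0.11 e of charge at the transition state. Which pairing of filled and empty orbitals sits closer? The gap from the HOMO of partner B to the LUMO of partner A at B3LYP-D3(BJ)/def2-SVP, 4.0 eV, is smaller than the gap from the HOMO of partner A to the LUMO of partner B at B3LYP-D3(BJ)/def2-SVP, 4.5 eV.

Now the energy. For what comes next, unless something else is named, an energy here is an enthalpy at ωB97M-V/def2-TZVP on geometries from B3LYP-D3(BJ)/def2-SVP in the gas phase and a barrier is counted from the separated molecules. How high is the climb? The calculation gives a barrier that comes to 9.6 kcal/mol above the separated molecules, in enthalpy at ωB97M-V/def2-TZVP//B3LYP-D3(BJ)/def2-SVP in the gas phase. What does it cost to bend each partner into shape? The electronic distortion energy of partner B at B3LYP-D3(BJ)/def2-SVP in the gas phase, 7.4 kcal/mol, is smaller than that of partner A, 20.8 kcal/mol. The 20.8 kcal/mol of electronic energy to distort partner A, the 7.4 kcal/mol of electronic energy to distort partner B and the electronic interaction energy of -22.3 kcal/mol between them add up to the barrier of 5.9 kcal/mol in electronic energy above the separated molecules at B3LYP-D3(BJ)/def2-SVP in the gas phase. Where does the step end? It closes with a reaction energy of -26.1 kcal/mol between the separate, relaxed molecules of the two sides, in enthalpy at ωB97M-V/def2-TZVP//B3LYP-D3(BJ)/def2-SVP in the gas phase.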